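`CC(=O)[C:2]#[N+:9][O-:5].CCS[CH:1]=[CH2:8]`

Student: When the nitrile oxide meets the vinyl sulfide, what happens to the bonds along the way, and how high is the hill?

Tutor: Start with the ring in which everything happens. The reacting atoms are C1, C2, N9, O5 and C8, and at the transition state they form a ring of five atoms. Three of them come from `CC(=O)[C:2]#[N+:9][O-:5]`: carbon C2, which carries the acetyl group, then nitrogen N9 with its formal positive charge, then oxygen O5 with its formal negative charge. The other two come from `CCS[CH:1]=[CH2:8]`: C1 is the alkene carbon that bears the ethylthio group, and C8 is the methylene end.

Now compare with the product, `CCS[C@H:1]1[C:2](C(C)=O)=[N:9][O:5][CH2:8]1`. C2-C1 forms and O5-C8 forms, and these two new bonds tie the partners into a ring. As drawn, C2-N9 drops from a triple to a double bond, and C1-C8 drops to a single bond. In this orientation the sulfur-bearing carbon ends up next to the acetyl-bearing carbon, and the methylene group is attached to oxygen.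

That leaves things the drawing is silent on. Where do the atoms of the two new bonds stand at the start of the stretch in which the bonds change? Where on that stretch does the transition state lie? How high is it? And in how many stages do the bonds change?

Two conventions come in at this point. On energies: unless something else is named, an energy here is an electronic energy at B3LYP-D3(BJ)/def2-SVP in the gas phase, and a barrier is counted from the complex of the two partners. On the electronic bookkeeping: the charges are IAO charges and the bond orders are of Wiberg's kind, in the IAO basis.

Look at the two gaps that must close, one between the carbons and one between oxygen and the methylene end. In the calculation, 3% into the stretch of the path in which the bonds change, the electronic energy at B3LYP-D3(BJ)/def2-SVP in the gas phase stands at 9.4 kcal/mol above the complex of the two partners; C2-C1 is 2.55 Å long (bond order 0.06), O5-C8 is 2.57 Å long (0.05).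

Next, look for the top of the hill. Along the computed path, the transition state lies at 36% of the stretch of the path in which the bonds change, and judged by how far the bond changes have come, the transition state is early. The two gaps are worth reading there as well: 36% into the stretch of the path in which the bonds change, the electronic energy at B3LYP-D3(BJ)/def2-SVP in the gas phase stands at 16.9 kcal/mol above the complex of the two partners; C2-C1 is 2.17 Å long (bond order 0.33), O5-C8 is 2.28 Å long (0.25). The climb itself comes out as a barrier of 16.9 kcal/mol in electronic energy above the complex of the two partners at B3LYP-D3(BJ)/def2-SVP in the gas phase. On the same geometries, a second functional with its own basis set yields a barrier of 20.6 kcal/mol in electronic energy above the complex of the two partners at ωB97M-V/def2-TZVP//B3LYP-D3(BJ)/def2-SVP in the gas phase.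

Student: And do the bond changes come in separate episodes?

Tutor: On the shape of the path, along the path the bonds change in one stage. For each new bond you can also ask where it reaches its midpoint: C2-C1 is half changed at 47% of the stretch of the path in which the bonds change, and O5-C8 is half changed at 55% of that stretch.

Finally, go to the product end and look once more at the same two contacts, now the ring bonds of the heterocycle, and at the energy. In the optimised path, 98% into the stretch of the path in which the bonds change, the electronic energy at B3LYP-D3(BJ)/def2-SVP in the gas phase stands at 23.8 kcal/mol below the complex of the two partners; C2-C1 is 1.57 Å long (bond order 0.96), O5-C8 is 1.63 Å long (0.84).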